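`C/[N:6]=[N+:9](\C)[N-:3]c1ccc(F)cc1.C[C:2]#[CH:1]`

Start with the bonds to be made and broken at N6, N3, C1 and C2 in `C/[N:6]=[N+:9](\C)[N-:3]c1ccc(F)cc1.C[C:2]#[CH:1]>>C[N:6]1[N:9](C)[N:3](c2ccc(F)cc2)[C:2](C)=[CH:1]1`. The step drawn here, read from left to right, is a 1,3-dipolar cycloaddition of an azimine to an alkyne. The azimine is a chain of three nitrogens. N6 carries a methyl group and is drawn with a double bond to N9. N9 carries the formal positive charge and a second methyl group, and a single bond joins it to N3. N3 carries the formal negative charge and a phenyl ring with a fluorine para to the nitrogen. The alkyne is propyne: C2 carries a methyl group, and C1, the terminal carbon, carries a hydrogen. Two bonds form: N6-C1 joins the methyl-bearing end nitrogen to the hydrogen-bearing alkyne carbon, and N3-C2 joins the aryl-bearing nitrogen to the methyl-bearing alkyne carbon. No bond is drawn as breaking. N6-N9 drops to a single bond, and the triple bond C1-C2 becomes a double bond. The product is a five-membered ring with three nitrogens in a row and no formal charges. The geometries are those optimised in the gas phase, and a solvent model enters by single-point energies on them; the barriers told here are electronic energies, all at B3LYP-D3(BJ)/def2-SVP; the zero of every barrier is the separated molecules. For this step a barrier of 11.0 kcal/mol in the gas phase stands beside one of 15.3 kcal/mol in a conductor-like polarizable continuum model of acetonitrile; the shift with the change of medium is +4.3 kcal/mol. Looking at all 406 counted steps of this class, a median shift of +3.6 kcal/mol is found, and a span of +1.4 kcal/mol to +5.9 kcal/mol for eight of ten; this step belongs to those counted and lies within that span. Turning to a further step of this class, add 3.6 kcal/mol to its barrier in the gas phase to estimate the one in the conductor-like model of acetonitrile; the margin on that is 2.3 kcal/mol, the span's greatest distance from the median; the margin is as wide as the shift scatters in the class and says nothing of a model's accuracy; the margin of this class is larger than half of its median shift (2.3 kcal/mol against 3.6 kcal/mol): in eight of ten counted steps the barrier shifts the same way, by +1.4 kcal/mol at one end and +5.9 kcal/mol at the other. For the step at hand, 11.0 kcal/mol plus 3.6 kcal/mol gives 14.6 kcal/mol, beside 15.3 kcal/mol computed in the conductor-like model of acetonitrile; the gap, 0.7 kcal/mol, lies inside the margin; with nothing added the gap would be 4.3 kcal/mol.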